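I start with the ring of the reacting atoms at the saddle point of `CC[C:6]([CH:2]=[CH2:5])=[CH2:3].c1cc(C[CH:9]=[O:8])co1>>CC[C:6]1=[CH:2][CH2:5][O:8][C@@H:9](Cc2ccoc2)[CH2:3]1`. That ring has six atoms: C3, C6, C2, C5, O8 and C9, and its shape is endo. As drawn, from left to right, this step is a hetero-Diels-Alder reaction of a diene with a heterodienophile.

Now the partners. In `[CH2:5]=[CH:2][C:6](=[CH2:3])CC`, C6 carries the ethyl group and two double bonds are drawn, C2-C5 and C3-C6. In `[O:8]=[CH:9]Cc1ccoc1`, the double bond is C9-O8, and C9 carries a methylene group joined to the furan ring.

I read off the changes. Two bonds form: C3-C9 and C5-O8. C3-C6 drops to a single bond. C2-C5 drops to a single bond. C9-O8 drops to a single bond. C6-C2 rises to a double bond. The drawn product is `CC[C:6]1=[CH:2][CH2:5][O:8][C@@H:9](Cc2ccoc2)[CH2:3]1`, a six-membered ring with the oxygen O8 in it.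

Next I fix where the structures come from. The saddle point and the minima on both sides were optimised at B3LYP-D3(BJ)/def2-SVP, and every other level is a single point on those geometries. So my questions are plain. How high is the barrier at the geometry's own level? What does each other level give? How far apart do the numbers stand?

Here the level is B3LYP-D3(BJ)/def2-SVP in the gas phase, energies are told in electronic energy and a barrier is measured from the separated molecules, save where something else is named. For the climb to the saddle point, the calculation gives a barrier of 17.7 kcal/mol at B3LYP-D3(BJ)/def2-SVP in the gas phase, in electronic energy, above the separated molecules. The whole step comes out with a reaction energy of -28.9 kcal/mol at B3LYP-D3(BJ)/def2-SVP in the gas phase, in electronic energy, between the separate, relaxed molecules of the two sides.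

I take the basis set next, and I leave everything else in the level's name as it stands. The single point there yields a barrier of 21.5 kcal/mol at B3LYP-D3(BJ)/def2-TZVP//B3LYP-D3(BJ)/def2-SVP in the gas phase, in electronic energy, above the separated molecules. In electronic energy in the gas phase, the change from B3LYP-D3(BJ)/def2-SVP to B3LYP-D3(BJ)/def2-TZVP//B3LYP-D3(BJ)/def2-SVP raises the barrier, counted from the separated molecules, by 3.8 kcal/mol. For the whole step, I now have a reaction energy of -22.0 kcal/mol at B3LYP-D3(BJ)/def2-TZVP//B3LYP-D3(BJ)/def2-SVP in the gas phase, in electronic energy, between the separate, relaxed molecules of the two sides.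

One level remains. Its name differs from the geometry's own in the dispersion term and in the basis set. On the same structures, the calculation arrives at a barrier of 25.9 kcal/mol at B3LYP/6-31G(d)//B3LYP-D3(BJ)/def2-SVP in the gas phase, in electronic energy, above the separated molecules. The step itself carries a reaction energy of -22.8 kcal/mol at B3LYP/6-31G(d)//B3LYP-D3(BJ)/def2-SVP in the gas phase, in electronic energy, between the separate, relaxed molecules of the two sides. I close with the shift for this barrier: in electronic energy in the gas phase, the change from B3LYP-D3(BJ)/def2-SVP to B3LYP/6-31G(d)//B3LYP-D3(BJ)/def2-SVP raises the barrier, counted from the separated molecules, by 8.2 kcal/mol. Outside that comparison, ωB97M-V/def2-TZVP, which benchmarks usually find more accurate, gives this step a barrier of 23.5 kcal/mol and a reaction energy of -29.1 kcal/mol on the same geometries.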